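Sit with me at the reactant end of the path, and keep your eye on the drawing, where every bond stands as written. The step you are looking at is `CCC[C:9]#[C:7][C@H:6](C)[O:4][CH:1]=[CH2:5]>>CCC[C:9]([CH2:5][CH:1]=[O:4])=[C:7]=[CH:6]C`. Take the left side atom by atom. O4 carries two carbons. One is C1, joined by a double bond to the terminal carbon C5. The other is C6, which bears a methyl group and one hydrogen and is joined to C7. C7 is triple-bonded to C9, and C9 carries the propyl chain.

Now take the right side. C1 and O4 make up an aldehyde, and C5 is a methylene carbon between C1 and C9. C9 carries that group and the propyl chain, and you can read C9, C7 and C6 as the allene, with C6 still bearing its methyl group and hydrogen.

Set the two sides against each other and you get your list of changes. C5-C9 forms and O4-C6 breaks. C1-O4 rises to a double bond, C5-C1 drops to a single bond, and C6-C7 rises to a double bond. C7-C9 is triple on the left and double on the right. At the transition state the reacting atoms form a ring of six atoms: C5, C1, O4, C6, C7 and C9.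

The step drawn here, read from left to right, is a propargyl Claisen-type [3,3]-sigmatropic rearrangement to an allene. In the computed transition state, the group on the carbon losing its bond to oxygen is pseudo-equatorial: seen along the breaking bond, it lies farther than that carbon's hydrogen from the carbon beyond the oxygen; the pseudo-axial arrangement was not computed, so this barrier is that of the pseudo-equatorial arrangement alone and is not shown to be the reaction's lowest.

For your notes: energies are given in electronic energy at B3LYP-D3(BJ)/def2-SVP in the gas phase, unless something else is named, and a barrier is counted from the minimum at the reactant end of the path. Likewise, charges are IAO charges and bond orders are Wiberg bond orders in the IAO basis.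

Where does the transition state lie? The transition state lies at 39% of the stretch of the path in which the bonds change. Look at C5-C9 and O4-C6 there: 39% into the stretch of the path in which the bonds change, the electronic energy at B3LYP-D3(BJ)/def2-SVP in the gas phase stands at 25.4 kcal/mol above the minimum at the reactant end of the path; C5-C9 is 2.30 Å long (bond order 0.28), O4-C6 is 1.88 Å long (0.45).

How high is the transition state? The calculation finds a barrier in electronic energy above the minimum at the reactant end of the path at B3LYP-D3(BJ)/def2-SVP in the gas phase that comes to 25.4 kcal/mol. Beside it stands a barrier in electronic energy above the minimum at the reactant end of the path at ωB97M-V/def2-TZVP//B3LYP-D3(BJ)/def2-SVP in the gas phase that comes to 31.2 kcal/mol.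

How far have the bond changes come at this point? Judged by how far the bond changes have come at the transition state, 40% on average (under 40% early, over 60% late), the transition state is central; the per cent of the stretch says where it lies on the way, which is another measure. The path has a single stage.

Then look at C5-C9 and O4-C6 once more: 100% into the stretch of the path in which the bonds change, the electronic energy at B3LYP-D3(BJ)/def2-SVP in the gas phase stands at 5.6 kcal/mol below the minimum at the reactant end of the path; C5-C9 is 1.57 Å long (bond order 0.92), O4-C6 is 2.42 Å long (0.03). The point at 100% of that stretch is not the path's end: its energy stands 14.3 kcal/mol above the minimum at the product end of the path. For the whole step, the calculation gives a reaction energy of -19.9 kcal/mol in electronic energy between the minima at the two ends of the path at B3LYP-D3(BJ)/def2-SVP in the gas phase.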